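What could our forecaster see, and what could it not? It saw the two structures, the bonds that change, the level of theory, the medium and what was asked. It saw no number from the calculation, so you start from the same place, with this drawing: `C1C[N+:7]([O-:2])=[CH:4]C1.C[C:1](C=O)=[CH2:5]>>C[C@:1]1(C=O)[O:2][N:7]2CCC[C@H:4]2[CH2:5]1`. As drawn, from left to right, this step is a 1,3-dipolar cycloaddition of a nitrone to an alkene. Partner A is `[O-:2][N+:7]1=[CH:4]CCC1`, which bears O2, C4 and N7, and partner B is `[CH2:5]=[C:1](C)C=O`, which bears C1 and C5.

Read the drawing with me, and start with partner A. N7 sits in a five-membered ring, carries O2 and is double-bonded to C4. Now look at partner B. C1 carries a methyl group and a formyl group, and it is double-bonded to the terminal carbon C5. What has to happen? Two bonds form, C4-C5 and O2-C1, and a new five-membered ring closes through O2, N7, C4, C5 and C1. In the product, C4-N7 drops to a single bond and C5-C1 drops to a single bond. The carbon that held the methyl and formyl groups ends up with four bonds to non-hydrogen atoms.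

Now follow the forecaster's reasoning. The forecaster reasoned that the aldehyde group on C1 would pull electron density out of the double bond. It reasoned that C5 would be the electron-poor end for the nitrone carbon C4 to attack. O2 should then close onto C1, which would become a quaternary centre. The forecaster mistakenly judged the oxygen end of the nitrone to be the less nucleophilic partner in this pairing, though the oxygen is in fact a nitrone's more nucleophilic end. On the forecaster's reasoning, one would then expect the carbon-carbon contact to be substantially developed and the carbon-oxygen contact to be noticeably longer. The forecaster reasoned from the pairing of an electron-poor alkene with an electron-rich nitrone toward a figure for the barrier. Both bonds were expected to be still long and the ring far from its final geometry, so the transition state should lie on the early side of the path.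

Turn now to the calculation, whose transition state is endo, with the formyl group s-cis to the reacting C5-C1 double bond. How long are the two contacts? The optimised structure has C4-C5 measuring 2.02 Å at the transition state. The forecast of 2.15 Å for C4-C5 was 0.13 Å too long, which counts as a hit. The same structure has O2-C1 measuring 2.29 Å. The forecast of 2.40 Å for O2-C1 was 0.11 Å too long, which counts as a hit. For scale, set beside these C4-C5 measuring 1.55 Å at the product end of the path and O2-C1 measuring 1.45 Å.

What motion carries the system across the saddle point? You find a single imaginary frequency of 438i cm-1 there. C4-C5 makes up 87% of the stretching of the two forming bonds in the imaginary mode, and O2-C1 makes up 13% of the stretching of the two forming bonds in the imaginary mode.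

How far have the bonds come? You need one convention for that question: the bond orders are of Wiberg's kind, in the IAO basis and the charges are IAO charges, at B3LYP-D3(BJ)/def2-SVP. The saddle point has a bond order of 0.49 for C4-C5 at the transition state and a bond order of 0.22 for O2-C1. For the bonds already present in the two partners, the computed structure has a bond order of 1.28 for C4-N7, a bond order of 1.42 for C5-C1 and a bond order of 1.29 for O2-N7. C4-C5 has covered 49% of the way to its product bond order, and O2-C1 has covered 24% of the way to its product bond order. The two forming bonds have made 37% of their change in bond order on average. The blind forecast that the transition state would be early holds: the transition state is early. And the sequence along the path? Along the path C4-C5 changes before O2-C1, and along the path the bonds change in one stage.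

That leaves the energies, so fix the convention for those as well. Unless the sentence names something else, read every energy as electronic energy at ωB97M-V/def2-TZVP on geometries from B3LYP-D3(BJ)/def2-SVP in the gas phase and every barrier as measured from the separated molecules. What does each partner pay to reach its shape at the saddle point? The electronic distortion energy of partner B at B3LYP-D3(BJ)/def2-SVP in the gas phase, 11.9 kcal/mol, is smaller than that of partner A, 13.7 kcal/mol. Next comes an electronic interaction energy of -24.5 kcal/mol between the two distorted partners at the transition state at B3LYP-D3(BJ)/def2-SVP in the gas phase. And what about the frontier orbitals of the two partners? The gap from the HOMO of partner B to the LUMO of partner A at B3LYP-D3(BJ)/def2-SVP, 6.7 eV, is larger than the gap from the HOMO of partner A to the LUMO of partner B at B3LYP-D3(BJ)/def2-SVP, 3.9 eV. For the whole step, from the two molecules to the fused rings, the calculation gives a -30.3 kcal/mol reaction energy between the separate, relaxed molecules of the two sides, in electronic energy at ωB97M-V/def2-TZVP//B3LYP-D3(BJ)/def2-SVP in the gas phase.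

Finally, how high is the pass? One reading is a 7.2 kcal/mol barrier above the separated molecules, in electronic energy at M06-2X/6-311+G(d,p)//B3LYP-D3(BJ)/def2-SVP in the gas phase. The other reading is an 8.2 kcal/mol barrier above the separated molecules, in electronic energy at ωB97M-V/def2-TZVP//B3LYP-D3(BJ)/def2-SVP in the gas phase. The blind forecast of 13.5 kcal/mol for the barrier in electronic energy above the separated molecules at ωB97M-V/def2-TZVP//B3LYP-D3(BJ)/def2-SVP in the gas phase was 5.3 kcal/mol too high.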